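Which ring of atoms carries the bond changes in `C=[C:9](/[N:4]=[CH:7]\N)[NH:6]O>>C=[C:9]=[N:4][C@@H:7](N)[NH:6]O`? The steps of one class all share one pattern of changing bonds between the same elements; in this step a carbon-nitrogen bond forms, a carbon-nitrogen bond breaks, a carbon-nitrogen single bond becomes a double bond and a carbon-nitrogen double bond becomes a single bond; the members are steps that start from one molecule, taken from a public data set and computed anew. For the class it counts which bonds change and which of them share an atom, nothing else in the molecule; no member has more than 10 non-hydrogen atoms.

Which atoms make up that ring? At the saddle point the reacting atoms N6, C7, N4 and C9 form a ring of four atoms.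

What does the reactant hold at these atoms? It is one acyclic molecule, and no ring is drawn in it. C9 carries a methylene end through a double bond and has single bonds to N4 and N6. N4 is doubly bonded to C7 and bears nothing beyond C9 and C7. C7 bears one hydrogen and an amino group. N6 bears one hydrogen and a hydroxyl group.

Which bonds change between these atoms? The N6-C9 bond breaks, and a new N6-C7 bond forms. C7-N4 drops to a single bond, and C9-N4 rises to a double bond.

What is new in the product, `C=[C:9]=[N:4][C@@H:7](N)[NH:6]O`? C9 now bears two double bonds, one to the methylene carbon and one to N4. C7 now bears four single bonds, to hydrogen, the amino group, N4 and N6, and is drawn as a stereocentre.

Measured from the minimum at the reactant end of the path, the two barriers share one level, B3LYP-D3(BJ)/def2-SVP in the gas phase, which also gave geometries and harmonic frequencies; in this class one molecule passes through the saddle point. The energy that vibrations keep at absolute zero, the zero-point energy, differs between starting point and saddle point: that difference is added to the electronic barrier. In electronic energy the barrier is 51.8 kcal/mol, with zero-point energy 50.0 kcal/mol: this step's correction comes to -1.8 kcal/mol. 99 steps counted for the class: a median correction of -1.6 kcal/mol, four in five between -2.5 kcal/mol and -0.8 kcal/mol; this step's correction lies inside that range. With 1.6 kcal/mol taken off, the electronic barrier met the barrier with zero-point energy within 0.9 kcal/mol in at least four of five counted steps; the same serves for a further step of the class. 51.8 kcal/mol less 1.6 kcal/mol leaves 50.2 kcal/mol; computed: 50.0 kcal/mol; the gap, 0.2 kcal/mol, lies inside the margin.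

How often such an estimate holds was counted on some computed cases of the class; for further cases it may hold less often.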